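`C[C@@H:9]([CH3:3])[Se@@:1](c1ccc(F)cc1)=[O:8]`

On the selenium atom Se1 of the reactant sit the oxygen O8, a para-fluorophenyl ring and an isopropyl group joined through its central carbon C9. Next to C9 stands the methyl carbon C3, one of whose three hydrogens is named H3, and C9 carries a second methyl group as well. The step as drawn is `C[C@@H:9]([CH3:3])[Se@@:1](c1ccc(F)cc1)=[O:8]>>C[CH:9]=[CH2:3].Fc1ccc([Se:1][OH:8])cc1`. The step drawn here, read from left to right, is a selenoxide syn elimination. The product side holds two molecules. The hydrocarbon is propene, `[CH2:3]=[CH:9]C`, with C3 as its terminal methylene carbon and C9 as the alkene carbon that bears the methyl group. The other product, `[OH:8][Se:1]c1ccc(F)cc1`, is a selenenic acid, in which the para-fluorophenyl ring stands on Se1 and O8 carries the former H3. One bond is new on the product side: H3-O8. Two bonds are gone: H3-C3, which tied the hydrogen to the methyl carbon, and C9-Se1, which tied the isopropyl group to selenium. C3-C9 rises to a double bond. The selenium-oxygen bond, drawn double in the reactant, is drawn single in the selenenic acid. Se1 is drawn as a stereocentre in the reactant and carries no such mark in the product. Throughout this class one molecule becomes two; everything here is at B3LYP-D3(BJ)/def2-SVP in the gas phase, the geometries and harmonic frequencies too; the two reaction energies told here are taken between the separate, relaxed molecules of the two sides, as the product side's energy less the reactant side's. The electronic reaction energy of this step, 5.1 kcal/mol, becomes 2.7 kcal/mol with zero-point energy: the correction amounts to -2.4 kcal/mol. Every vibration keeps some energy even at absolute zero, its zero-point energy; one molecule ends as two, so some vibrations have turned into free motion, and the product side holds less zero-point energy. Whatever the class, over 8,144 computed steps in which one molecule becomes two, the largest with 24 non-hydrogen atoms, around a median of -3.8 kcal/mol, four in five of the corrections lie from -5.0 kcal/mol to -2.4 kcal/mol; for a step whose class is not counted, that gives: electronic reaction energy less 3.8 kcal/mol, margin 1.4 kcal/mol. Among 106 counted steps of this class the median correction is -2.3 kcal/mol; -2.7 kcal/mol to -1.9 kcal/mol holds four in five; the step told here stands inside that range. For a further step of the class: take 2.3 kcal/mol off its electronic reaction energy to obtain the one with zero-point energy; margin 0.4 kcal/mol (how far that range reaches from its median); the two margins come from how far the corrections scatter; the error of the level itself is in neither. On this step, by the count of molecules alone, 5.1 kcal/mol less 3.8 kcal/mol gives 1.3 kcal/mol, 1.4 kcal/mol from the computed 2.7 kcal/mol: inside the count's margin of 1.4 kcal/mol. The class's rule yields 5.1 kcal/mol less 2.3 kcal/mol, that is 2.8 kcal/mol, and leaves 0.1 kcal/mol to the computed 2.7 kcal/mol: inside the class's margin of 0.4 kcal/mol; here the class's rule comes nearer.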